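The forecaster thought at once of a four-membered ring splitting into two pieces. What it had to go on was the reactant `C=[C:3]1[O:8][CH2:6][C@@H:7]1C`, the products `C=C=CC` and `C=O`, and the list of bonds that change.

Reading the drawing for myself. The ring holds four atoms: C3, O8, C6 and C7. C3 carries the exocyclic methylene group, C7 carries the methyl group, and C6 is the ring methylene next to O8. Two ring bonds go: C7-C6 breaks and C3-O8 breaks. The other two ring bonds stay and change character: C7-C3 rises to a double bond, and C6-O8 rises to a double bond. The four reacting atoms are the ring itself.

Now the forecaster's reasoning, kept short. The forecaster reasoned that loosening C7-C6 would place developing radical character on C7 next to the exocyclic double bond and on C6 next to the oxygen lone pairs. It therefore expected the carbon-carbon bond to be the more stretched of the two. The forecaster argued that C3-O8 would be strengthened by donation from the oxygen lone pair into the exocyclic double bond, so it expected only a moderate stretch there. On the barrier, the forecaster held that the exocyclic methylene should make things easier than in a saturated ring of this kind, since the cumulated diene would need only a straightening at C3. On the position, the forecaster assumed an energy release that would pull the saddle point toward the reactant side. It also reasoned that both bonds should be substantially broken before the diene could be stabilised, and so its guess was a central transition state.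

What the calculation gives, geometry to begin with. The saddle point shows lengths of 1.92 Å for C7-C6 and 2.10 Å for C3-O8 at the transition state. A note on definitions: the charges are IAO charges and the bond orders are of Wiberg's kind, in the IAO basis, at B3LYP-D3(BJ)/def2-SVP on the data set's geometries. In those terms the calculation gives C7-C6 with a bond order of 0.47 at the transition state and C3-O8 with a bond order of 0.29. The two bonds that stay show up as C7-C3 with a bond order of 1.31 and C6-O8 with a bond order of 1.33. On how far each breaking bond has come: C7-C6 stands at 52% of its change in bond order, and C3-O8 stands at 73% of its change in bond order. The guess that the carbon-carbon bond would be the more stretched does not hold: C3-O8 is both longer and further broken. As an average, the two breaking bonds have made 63% of their change in bond order on average. The charges the calculation gives include a charge of -0.57 e on O8 and a charge of 0.27 e on C3.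

Now the energies, and a note on convention: what follows is electronic energy at B3LYP-D3/TZVP in the gas phase wherever nothing else is named, with each barrier counted from the reactant as the data set optimised it on its own. The energies are the RGD1 data set's own, at B3LYP-D3/TZVP; the set assigned the saddle point to this reaction with a trained classifier and reports no path followed from it at a DFT level; bond orders and charges are ours, at B3LYP-D3(BJ)/def2-SVP on the data set's geometries. The calculation gives a barrier of 74.1 kcal/mol in electronic energy at B3LYP-D3/TZVP in the gas phase (above the reactant as the data set optimised it on its own). For the balance between the two sides it gives a reaction energy of 21.5 kcal/mol in electronic energy at B3LYP-D3/TZVP in the gas phase (between the molecules of the two sides, each as the data set optimised it on its own). The forecaster's guess of an energy release does not hold at this level: the calculation puts the reaction uphill. For the back reaction it gives a reverse barrier of 52.7 kcal/mol in electronic energy at B3LYP-D3/TZVP in the gas phase (above the separate products, each as the data set optimised it on its own).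

Verdicts, item by item. On the carbon-carbon length: the blind forecast of 2.15 Å for C7-C6 at the transition state came out 0.23 Å too long. On the carbon-oxygen length: the forecast of 1.95 Å for C3-O8 came out 0.15 Å too short, which counts as a hit. On where the saddle point sits: the blind forecast that the transition state would be central does not hold: the saddle point is late. On the height: the blind forecast of 47.0 kcal/mol for the barrier in electronic energy at B3LYP-D3/TZVP in the gas phase (above the reactant as the data set optimised it on its own) came out 27.1 kcal/mol too low.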